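`FC(F)(F)c1cccc(/[CH:9]=[CH:1]\[CH2:2][O:4][CH:3]=[CH2:8])c1`

The bonds at issue are C8-C9, which has to be made, and O4-C2, which has to be broken, and the step that holds them is drawn as `FC(F)(F)c1cccc(/[CH:9]=[CH:1]\[CH2:2][O:4][CH:3]=[CH2:8])c1>>FC(F)(F)c1cccc([C@@H:9]([CH2:8][CH:3]=[O:4])[CH:1]=[CH2:2])c1`.

C9 is the alkene carbon that carries the benzene ring with its trifluoromethyl group, and C8 is the methylene end of the vinyl group on O4. O4 links that vinyl group, through C3, to the allylic carbon C2. In the product C8-C9 joins these two ends, and O4 has left C2 and stays on C3 as the oxygen of an aldehyde. The drawn bonds around them change as well: C3-O4 rises to a double bond, C2-C1 rises to a double bond, C8-C3 drops to a single bond and C1-C9 drops to a single bond. As drawn, from left to right, this step is a Claisen-type [3,3]-sigmatropic rearrangement of an allyl vinyl or allyl aryl ether, sulfide or amine.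

The saddle point and the minima on both sides were optimised at B3LYP-D3(BJ)/def2-SVP, and every other level in this discussion is a single point on those structures. At the saddle point the reacting atoms form a ring of six atoms, in a boat. Two questions stay open. How high is the barrier at each level? And how far does each number lie from the one at the level of the geometry?

The setting, unless another is named: electronic energy, B3LYP-D3(BJ)/def2-SVP, the gas phase, with a barrier measured from the reactant at its lowest located minimum. The calculation assigns the step a barrier that comes to 34.3 kcal/mol in electronic energy above the reactant at its lowest located minimum at B3LYP-D3(BJ)/def2-SVP in the gas phase. The next calculation returns a barrier that comes to 32.9 kcal/mol in electronic energy above the reactant at its lowest located minimum at B3LYP-D3(BJ)/6-31G(d)//B3LYP-D3(BJ)/def2-SVP in the gas phase. With the second functional, the step shows a barrier that comes to 42.6 kcal/mol in electronic energy above the reactant at its lowest located minimum at ωB97X-D/def2-SVP//B3LYP-D3(BJ)/def2-SVP in the gas phase. The remaining single point delivers a barrier that comes to 39.7 kcal/mol in electronic energy above the reactant at its lowest located minimum at ωB97X-D/6-311+G(d,p)//B3LYP-D3(BJ)/def2-SVP in the gas phase.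

The far end of the path poses the same question, for the change from the ether to the aldehyde. The optimised minima carry a reaction energy that comes to -13.9 kcal/mol in electronic energy between the reactant and the product, each at its lowest located minimum at B3LYP-D3(BJ)/def2-SVP in the gas phase. In the same order, single points on those minima return a reaction energy that comes to -14.2 kcal/mol in electronic energy between the reactant and the product, each at its lowest located minimum at B3LYP-D3(BJ)/6-31G(d)//B3LYP-D3(BJ)/def2-SVP in the gas phase. The next one yields a reaction energy that comes to -16.4 kcal/mol in electronic energy between the reactant and the product, each at its lowest located minimum at ωB97X-D/def2-SVP//B3LYP-D3(BJ)/def2-SVP in the gas phase. The remaining one yields a reaction energy that comes to -17.3 kcal/mol in electronic energy between the reactant and the product, each at its lowest located minimum at ωB97X-D/6-311+G(d,p)//B3LYP-D3(BJ)/def2-SVP in the gas phase.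

What remains is the shift of each single-point barrier against the level of the geometry, in the same order of levels. For the saddle point of this step, with B3LYP-D3(BJ)/def2-SVP as the reference, B3LYP-D3(BJ)/6-31G(d)//B3LYP-D3(BJ)/def2-SVP gives a barrier, counted from the reactant at its lowest located minimum, that is 1.4 kcal/mol lower, in electronic energy in the gas phase. Next in the order, with B3LYP-D3(BJ)/def2-SVP as the reference, ωB97X-D/def2-SVP//B3LYP-D3(BJ)/def2-SVP gives a barrier, counted from the reactant at its lowest located minimum, that is 8.3 kcal/mol higher, in electronic energy in the gas phase. For the remaining level, with B3LYP-D3(BJ)/def2-SVP as the reference, ωB97X-D/6-311+G(d,p)//B3LYP-D3(BJ)/def2-SVP gives a barrier, counted from the reactant at its lowest located minimum, that is 5.4 kcal/mol higher, in electronic energy in the gas phase.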